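Notes to self on the hydrogen shift in `N[C@H:3]1C[C-:9](O)[O+:4]=[N:7]1`, which ends as `N[C:3]1=[N:7][O:4][CH:9](O)C1`.

Start with what sits where. The reactant is a five-membered ring. C3 carries an amino group and the hydrogen H3, and its ring neighbours are N7 on one side and a methylene carbon on the other. That methylene carbon links C3 to C9. C9 carries a hydroxyl group and is drawn with a negative formal charge; its other ring neighbour is O4, drawn with a positive formal charge and a double bond to N7. In the product both formal charges are gone. The former H3 now sits on C9, beside the hydroxyl group, and C3 keeps its amino group.

So the bookkeeping is: C3-H3 breaks, C9-H3 forms. C3-N7 rises to a double bond in the drawing, and O4-N7 drops to a single bond. H3 crosses the ring from one carbon to the other, and the reacting atoms form a ring of four atoms at the transition state.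

Questions to carry along the path. Where do the two bonds to H3 stand at the start of the stretch in which the bonds change, and what has the energy reached there? Where on that stretch does the transition state lie? How high is the barrier? At which point is each of the two bonds to H3 half changed? Is there any stop on the way?

Conventions, said once. For the energies, barriers are counted from the minimum at the reactant end of the path; unless something else is named they are given in electronic energy, in the gas phase, at B3LYP-D3(BJ)/def2-SVP. For the bonding, bond orders are Wiberg bond orders in the IAO basis.

Look at H3 at the reactant end, with its distance to each carbon: 1% into the stretch of the path in which the bonds change, the electronic energy at B3LYP-D3(BJ)/def2-SVP in the gas phase stands at 7.9 kcal/mol above the minimum at the reactant end of the path; C9-H3 is 2.19 Å long (bond order 0.05), C3-H3 is 1.14 Å long (0.85).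

Next thing to look for is the top of the path. In the calculation, the transition state lies at 51% of the stretch of the path in which the bonds change. By a different measure, judged by how far the bond changes have come, the transition state is early. At the top H3 sits between its two carbons: 51% into the stretch of the path in which the bonds change, the electronic energy at B3LYP-D3(BJ)/def2-SVP in the gas phase stands at 17.9 kcal/mol above the minimum at the reactant end of the path; C9-H3 is 1.70 Å long (bond order 0.30), C3-H3 is 1.38 Å long (0.52).

The height of this saddle point comes out as a 17.9 kcal/mol barrier in electronic energy above the minimum at the reactant end of the path at B3LYP-D3(BJ)/def2-SVP in the gas phase. A single-point energy on the same geometries gives a 19.5 kcal/mol barrier in electronic energy above the minimum at the reactant end of the path at ωB97M-V/def2-TZVP//B3LYP-D3(BJ)/def2-SVP in the gas phase.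

Now the two bonds to H3, each taken by itself. For the bond to the old carbon, C3-H3 is half changed at 55% of the stretch of the path in which the bonds change. For the bond to the new carbon, C9-H3 is half changed at 62% of that stretch.

On the question of a stop on the way, the path runs in one stage.

What remains is the product end, with H3 at C9 next to the hydroxyl group: 96% into the stretch of the path in which the bonds change, the electronic energy at B3LYP-D3(BJ)/def2-SVP in the gas phase stands at 21.2 kcal/mol below the minimum at the reactant end of the path; C9-H3 is 1.17 Å long (bond order 0.84), C3-H3 is 1.94 Å long (0.04).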